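Bonds to be made and broken: you read them off `C[N+:9](=[CH2:6])[N-:3]C(=O)C(F)(F)F.C/[CH:1]=[CH:2]/CO>>C[N:9]1[CH2:6][C@H:2](CO)[C@@H:1](C)[N:3]1C(=O)C(F)(F)F`. The step drawn here, read from left to right, is a 1,3-dipolar cycloaddition of an azomethine imine to an alkene. Which bonds have to be made? C6-C2 forms and N3-C1 forms, two new bonds, each joining one molecule to the other. And which bonds give way? C6-N9 drops to a single bond, and C2-C1 drops to a single bond.

Now, what is each molecule? Take the one with the nitrogens. It has a chain of three reacting atoms, C6, N9 and N3. C6 is a methylene end, with two hydrogens, and it is double-bonded to N9. N9 carries a methyl group and the formal positive charge. N3 is singly bonded to N9, and it carries the formal negative charge and a trifluoroacetyl group.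

What about its partner? It is a trans alkene with an alcohol at one end. C1 and C2 are its alkene carbons, and each has one hydrogen. C1 carries a methyl group, and C2 carries a hydroxymethyl group. Read the labels and you see that the methylene end meets the carbon with the hydroxymethyl group, while the negatively charged nitrogen meets the carbon with the methyl group.

What is new in the product? It has a ring of five atoms, with N9 and N3 side by side and neither of them charged, and C1 and C2 are now stereocentres of that ring.

Harmonic frequencies, geometries and energies all come from B3LYP-D3(BJ)/def2-SVP, gas phase; both barriers are heights above the separated molecules; throughout this class two molecules meet at the saddle point. To the electronic barrier is added the change in zero-point energy, the energy that a molecule's vibrations keep even at absolute zero. This step's barrier is 5.7 kcal/mol in electronic energy and 7.0 kcal/mol with zero-point energy: a correction of +1.3 kcal/mol. The median of the corrections over 339 counted steps of this class is +1.6 kcal/mol; between +1.2 kcal/mol and +1.8 kcal/mol lie four of five; the step told here lies inside that range. With 1.6 kcal/mol added, the electronic barrier met the barrier with zero-point energy within 0.4 kcal/mol in at least four of five counted steps; the same serves for a further step of the class. Here: 7.3 kcal/mol by the sum, 7.0 kcal/mol by the calculation: 0.3 kcal/mol apart, inside the margin.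

How often such an estimate holds was counted on some computed cases of the class; for further cases it may hold less often.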